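`CC/[N:2]=[C:8](\CC(=O)OC)[N:9](C)[C:6](C)=O`

We have two bonds to settle on this board, C6-N2 to make and C6-N9 to break, and the step reads `CC/[N:2]=[C:8](\CC(=O)OC)[N:9](C)[C:6](C)=O>>CC[N:2](/[C:8](CC(=O)OC)=[N:9]/C)[C:6](C)=O`. C6 is the carbonyl carbon of the acetyl group, and on the left of the arrow it is bonded to N9, the nitrogen that also carries a methyl group. N2 carries an ethyl group and has a double bond to C8. C8 is bonded to both nitrogens and carries a methylene group that leads on to the methyl ester. On the right of the arrow the acetyl group stands on N2, and N9 keeps only its methyl group and C8. With that move two further bonds change: N9-C8 rises to a double bond and C8-N2 drops to a single bond. The ethyl group stays on N2, the methyl group stays on N9, and the ester side chain stays on C8. No atom enters or leaves, so the two sides are isomers. The step drawn here, read from left to right, is a 1,3-shift of an acyl group between the two nitrogens of an amidine.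

The saddle point between these two structures and the minima on both sides were optimised at B3LYP-D3(BJ)/def2-SVP, and every other level on our board is a single point on those geometries. How high is the barrier at each of these levels? What does leaving the level of the optimisation do to that number, and by how much? And how far apart do the two sides of the step lie? We fix the convention now: the level is B3LYP-D3(BJ)/def2-SVP in the gas phase and the energies are given in electronic energy, unless something else is named; a barrier is counted from the reactant at its lowest located minimum.

We take the shifts before the barriers. The dispersion term can be taken off the level of the optimisation while everything else on it stays. At B3LYP-D3(BJ)/def2-SVP, in electronic energy, the D3(BJ) dispersion term moves the barrier, counted from the reactant at its lowest located minimum, by 0.3 kcal/mol, which counts as about the same. Three more names remain, and we take them one at a time. Going from B3LYP-D3(BJ)/def2-SVP to M06-2X/def2-TZVP//B3LYP-D3(BJ)/def2-SVP, in electronic energy in the gas phase, raises the barrier, counted from the reactant at its lowest located minimum, by 3.1 kcal/mol. The next name keeps the basis set of the optimisation. Going from B3LYP-D3(BJ)/def2-SVP to PBE0-D3(BJ)/def2-SVP//B3LYP-D3(BJ)/def2-SVP, in electronic energy in the gas phase, lowers the barrier, counted from the reactant at its lowest located minimum, by 1.8 kcal/mol. The third name brings a basis set of another name again. Going from B3LYP-D3(BJ)/def2-SVP to ωB97X-D/6-311+G(d,p)//B3LYP-D3(BJ)/def2-SVP, in electronic energy in the gas phase, lowers the barrier, counted from the reactant at its lowest located minimum, by 1.2 kcal/mol.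

Now we write the barriers themselves beside those shifts, level by level. The barrier in electronic energy above the reactant at its lowest located minimum in the gas phase, always with the saddle point and the minima on both sides as optimised at B3LYP-D3(BJ)/def2-SVP, comes to 33.0 kcal/mol at B3LYP-D3(BJ)/def2-SVP, 32.7 kcal/mol at B3LYP/def2-SVP, 36.1 kcal/mol at M06-2X/def2-TZVP, 31.2 kcal/mol at PBE0-D3(BJ)/def2-SVP and 31.8 kcal/mol at ωB97X-D/6-311+G(d,p).

Now the reaction energies, for the two isomers on either side of the arrow. For the step as drawn we write down a -0.1 kcal/mol reaction energy in electronic energy between the separate, relaxed molecules of the two sides at B3LYP-D3(BJ)/def2-SVP in the gas phase. Beside it stands a 0.6 kcal/mol reaction energy in electronic energy between the separate, relaxed molecules of the two sides at B3LYP/def2-SVP//B3LYP-D3(BJ)/def2-SVP in the gas phase. Next on the board comes a -1.1 kcal/mol reaction energy in electronic energy between the separate, relaxed molecules of the two sides at M06-2X/def2-TZVP//B3LYP-D3(BJ)/def2-SVP in the gas phase. Then we note a 0.0 kcal/mol reaction energy in electronic energy between the separate, relaxed molecules of the two sides at PBE0-D3(BJ)/def2-SVP//B3LYP-D3(BJ)/def2-SVP in the gas phase. The column closes with a -0.9 kcal/mol reaction energy in electronic energy between the separate, relaxed molecules of the two sides at ωB97X-D/6-311+G(d,p)//B3LYP-D3(BJ)/def2-SVP in the gas phase.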